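What can be read off the drawing before any number is asked for? The reactant `C[C:2]([CH3:5])([OH:7])C(O)O[CH:8]=[O:4]` has a carbon C2 that carries two methyl groups, one of them C5, the hydroxyl group O7-H7, and a neighbouring carbon that itself bears a hydroxyl group and an ester-type oxygen. That oxygen leads on to the formyl carbon C8, which is doubly bonded to O4. With labels the step is `C[C:2](C(O)O[CH:8]=[O:4])([OH:7])[CH3:5]>>C[C:2](C(O)O[CH:8]([OH:4])[CH3:5])=[O:7]`. C5-C2 breaks and C8-C5 forms, so the methyl group moves from one carbon to the other. O7-H7 breaks and O4-H7 forms, so the hydrogen changes its oxygen. C2-O7 rises to a double bond, and C8-O4 drops to a single bond. The reacting atoms C2, C5, C8, O4, H7 and O7 close a ring of six atoms at the transition state, and the product is `CC(=O)C(O)OC(C)O`.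

What would one expect from that alone? The forecaster reasoned that the methyl group would carry its bonding electrons toward C8 while O7 pushes by building its double bond to C2. It thought that carbon should be a poor migrating group in a neutral cyclic transfer, since it would have to be bonded in part to two carbons at once. The barrier was therefore expected to be very high. The forecaster argued that the methyl group would have to be loosened from C2 before it could reach C8, so that C5-C2 should change before C8-C5. The forecaster judged that the cleavage would dominate the cost, so the transition state should be central, with the methyl group in transit. The whole motion was expected to run in one stage, with nothing in between.

A sceptic needs conventions before numbers. For the energies, the level is B3LYP-D3(BJ)/def2-SVP in the gas phase and the energies are given in electronic energy, unless something else is named; a barrier is counted from the minimum at the reactant end of the path. For the bonds, the bond orders are of Wiberg's kind, in the IAO basis.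

Where do the four changing bonds stand at a point near the reactant end, and what has been paid there? In the calculation, at 26% of the stretch of the path in which the bonds change the electronic energy at B3LYP-D3(BJ)/def2-SVP in the gas phase is 51.1 kcal/mol above the minimum at the reactant end of the path, with C8-C5 at 2.33 Å (bond order 0.10), O4-H7 at 1.54 Å (0.15), C5-C2 at 1.93 Å (0.80), O7-H7 at 0.99 Å (0.71).

The next thing to know is the top of the path. The computed profile has a 71.2 kcal/mol barrier in electronic energy above the minimum at the reactant end of the path at B3LYP-D3(BJ)/def2-SVP in the gas phase. A second level on the same geometry gives a 76.0 kcal/mol barrier in electronic energy above the minimum at the reactant end of the path at ωB97M-V/def2-TZVP//B3LYP-D3(BJ)/def2-SVP in the gas phase. On the height, then: the blind forecast of 52.0 kcal/mol for the barrier in electronic energy above the minimum at the reactant end of the path at B3LYP-D3(BJ)/def2-SVP in the gas phase lies 19.2 kcal/mol under the calculated value.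

Where along the bond changes does that top lie? The blind forecast that the transition state would be central holds: judged by how far the bond changes have come, the transition state is central.

Now the hydrogen. It has one bond to give up and one to make, and the question is how these two relate. The answer of the calculation is that along the path O7-H7 and O4-H7 change together. For the two bonds of the methyl carbon, the blind forecast that C5-C2 would change before C8-C5 along the path has the numbers leaning in its favour: the bond orders near the reactant end put C5-C2 ahead, though the lead is not large enough on every measure for a firm call.

Does anything interrupt the course? Regarding the shape of the path, the forecast that the path would run in one stage holds: along the path the bonds change in one stage.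

What remains is the product end, where the methyl carbon and the hydrogen are to be looked for at their new partners: at 97% of the stretch of the path in which the bonds change the electronic energy at B3LYP-D3(BJ)/def2-SVP in the gas phase is 30.8 kcal/mol above the minimum at the reactant end of the path, with C8-C5 at 1.66 Å (bond order 0.94), O4-H7 at 0.98 Å (0.74), C5-C2 at 2.46 Å (0.03), O7-H7 at 1.59 Å (0.13).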